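What exactly changes, atom by atom, when this azide and this alkene react? Start with the groups at the reacting atoms in `C[Si](C)(C)[N:6]=[N+:5]=[N-:8].C1CC1[CH:4]=[CH2:3]>>C[Si](C)(C)[N:6]1[N:5]=[N:8][C@H:4](C2CC2)[CH2:3]1`: a trimethylsilyl group sits on N6, at one end of the nitrogen chain, and a cyclopropyl group sits on C4 of the alkene, whose other carbon, C3, is a methylene end.

As drawn, from left to right, this step is a 1,3-dipolar cycloaddition of an azide to an alkene.

On the left stand two separate molecules. The azide `C[Si](C)(C)[N:6]=[N+:5]=[N-:8]` is a chain of three nitrogens, N6, N5 and N8, drawn with a formal positive charge on N5, the middle atom, and a formal negative charge on N8, the terminal atom. The alkene `[CH2:3]=[CH:4]C1CC1` has its double bond between C3 and C4. On the right stands one molecule, `C[Si](C)(C)[N:6]1[CH2:3][C@@H:4](C2CC2)[N:8]=[N:5]1`, a five-membered ring of N6, N5, N8, C4 and C3 that carries no formal charges. Two new bonds close this ring: N6-C3 forms between the silylated nitrogen and the methylene carbon, and N8-C4 forms between the terminal nitrogen and the carbon bearing the cyclopropyl group. No bond breaks outright. N6-N5 drops to a single bond, and C3-C4 drops to a single bond. The ring's one double bond lies between N5 and N8. C4 carries hydrogen, the cyclopropyl group, N8 and C3, and the product is drawn with a defined configuration at that carbon.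

Each reaction energy is taken between the separate, relaxed molecules of the two sides; the comparison is of electronic energies in the gas phase; only the level of the energy changes: the geometries are those of B3LYP-D3(BJ)/def2-SVP. At M06-2X/def2-TZVP this step's reaction energy is -19.6 kcal/mol; at ωB97M-V/def2-TZVP it is -23.1 kcal/mol: a shift of -3.5 kcal/mol. Among the 636 steps counted for this class, the median shift is -3.4 kcal/mol and eight of ten fall between -4.0 kcal/mol and -2.8 kcal/mol; among those counted, this step lies inside that span. For a further step of this class, the estimate of the reaction energy at ωB97M-V/def2-TZVP is the value at M06-2X/def2-TZVP less 3.4 kcal/mol; the margin is 0.6 kcal/mol, as far as that span reaches from the median; what the margin covers is the shift's spread among the counted steps, not the error of either level. On this step: -19.6 kcal/mol less 3.4 kcal/mol gives -23.0 kcal/mol, where ωB97M-V/def2-TZVP gives -23.1 kcal/mol; 0.1 kcal/mol apart, inside the margin.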